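In the step `C1COC([C:1]#[N+:4][S-:9])O1.FC(F)(F)[N:6]=[CH2:3]>>FC(F)(F)[N:6]1[S:9][N:4]=[C:1](C2OCCO2)[CH2:3]1`, two bonds have to form, C1-C3 and S9-N6. C1-N4 drops from a triple to a double bond and C3-N6 drops to a single bond; the atoms of each stay joined. The step drawn here, read from left to right, is a 1,3-dipolar cycloaddition of a nitrile sulfide to an imine. This way round is one of two ways in which these two partners could add; calculation alone does not settle which way such partners take in an experiment. Partner A is `[S-:9][N+:4]#[C:1]C1OCCO1`, which bears C1, N4 and S9, and partner B is `[CH2:3]=[N:6]C(F)(F)F`, which bears C3 and N6. In partner A, N4 bears a formal positive charge and S9 a formal negative charge. Partner A also holds a saturated ring of five atoms, two of them oxygen. That ring is joined to C1 through the carbon between its two oxygen atoms. In partner B, N6 carries the trifluoromethyl group and C3 is a methylene end.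

How long are the new bonds at the transition state? The optimised structure, with a single imaginary frequency of 363i cm-1, has 2.05 Å for C1-C3 and 2.71 Å for S9-N6 at the transition state. The finished ring has C1-C3 measuring 1.53 Å at the product end of the path and S9-N6 measuring 1.77 Å. Charges are IAO charges and bond orders are Wiberg bond orders in the IAO basis, at B3LYP-D3(BJ)/def2-SVP. How far has each new bond come? C1-C3 stands at 39% of its change in bond order at the transition state, and S9-N6 stands at 25% of its change in bond order. The drawn multiple bonds stand at C1-N4 with a bond order of 2.09 and C3-N6 with a bond order of 1.56. Where does this point lie between the two ends? The two forming bonds have made 32% of their change in bond order on average, and this is an early transition state. Along the whole route, the path has a single stage, with a synchronicity of 0.77 at the transition state.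

The remaining questions concern energies. Energies are given in free energy (harmonic, 1 atm) at ωB97M-V/def2-TZVP//B3LYP-D3(BJ)/def2-SVP in the gas phase and a barrier is counted from the separated molecules, unless something else is named. Which partner gives electrons? The gap from the HOMO of partner A to the LUMO of partner B at B3LYP-D3(BJ)/def2-SVP, 4.3 eV, is smaller than the gap from the HOMO of partner B to the LUMO of partner A at B3LYP-D3(BJ)/def2-SVP, 7.7 eV. The sulfur atom of partner A has -0.08 e on S9 at the reactant end of the path and 0.17 e on S9 at the transition state. The nitrogen atom of partner B has -0.29 e on N6 at the reactant end of the path and -0.34 e on N6 at the transition state.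

What does it cost to bend each partner into shape? The electronic distortion energy of partner B at B3LYP-D3(BJ)/def2-SVP in the gas phase, 7.9 kcal/mol, is smaller than that of partner A, 15.4 kcal/mol. Against this cost stands an electronic interaction energy of -20.9 kcal/mol between the two distorted partners at the transition state at B3LYP-D3(BJ)/def2-SVP in the gas phase. The same saddle point has a 2.3 kcal/mol barrier above the separated molecules, in electronic energy at B3LYP-D3(BJ)/def2-SVP in the gas phase. How high is the barrier that the step has to pass? The calculation gives a 23.1 kcal/mol barrier above the separated molecules, in free energy (harmonic, 1 atm) at ωB97M-V/def2-TZVP//B3LYP-D3(BJ)/def2-SVP in the gas phase. Where does the step end? The ring product lies at a -26.1 kcal/mol reaction energy between the separate, relaxed molecules of the two sides, in free energy (harmonic, 1 atm) at ωB97M-V/def2-TZVP//B3LYP-D3(BJ)/def2-SVP in the gas phase.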